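The forecaster had before it the drawn structures, the bonds that change, the level of theory and the medium, and no number of the calculation. The step is `C/[C:5]([CH:6]=O)=[C:3](\N)[CH2:7]O>>O=[CH:6][CH2:7]O.C[C:5]#[C:3]N`. In the reactant `C/[C:5]([CH:6]=O)=[C:3](\N)[CH2:7]O` the carbons C3 and C5 share the drawn double bond. C5 carries a methyl group and the formyl carbon C6, and C3 carries the amino group and the hydroxymethyl carbon C7. On the product side stand two molecules, `O=[CH:6][CH2:7]O` and `C[C:5]#[C:3]N`. Between the two pictures C7-C6 forms, C7-C3 breaks and C5-C6 breaks. The reacting atoms C3, C5, C6 and C7 make up a ring of four atoms at the transition state.

From the structures alone the forecaster reasoned that two carbon-carbon single bonds are exchanged for one new single bond and one further pi bond of an alkyne, so that the products should lie above the reactant. It reasoned that the reactant would also give up the conjugation of the amino group through the double bond into the formyl group. The forecaster judged that the orbital overlap in such a four-centre array should be poor for the formyl carbon. It thought that the nitrogen lone pair would give no real help, and that the hydroxyl group on C7 would loosen C7-C3 only weakly. On the height of the barrier the forecaster concluded that it should be very high. For the geometry the forecaster pictured a transition state that would look like the products. C5-C6 was expected to be greatly stretched. The new bond C7-C6 was expected to stand close to its final length, though still short of it.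

The geometry of the saddle point is taken up ahead of the energies. The calculation places the three forming and breaking bonds at 1.96 Å for C7-C6 and 2.33 Å for C7-C3 and 1.54 Å for C5-C6 at the transition state. A length alone leaves open how much of a bond remains, and for that a second kind of number is needed: the charges are IAO charges and the bond orders are of Wiberg's kind, in the IAO basis, at B3LYP-D3(BJ)/def2-SVP on the data set's geometries. The calculation gives a bond order of 0.51 for C7-C6 at the transition state, a bond order of 0.22 for C7-C3 and a bond order of 0.85 for C5-C6. For the bond between the two former alkene carbons it gives a bond order of 1.91 for C3-C5. Set against each bond's change between reactant and products, C7-C6 has made 52% of its change in bond order, and C7-C3 has made 78% of its change in bond order. For the bond to the formyl carbon, C5-C6 has made 21% of its change in bond order. Of the two breaking bonds, at the transition state, C7-C3 is further along than C5-C6. Over all three, on average the three forming and breaking bonds stand at 50% of their change in bond order at the transition state. The charges on the two carbons that become bonded come out as a charge of -0.19 e on C7 and a charge of 0.20 e on C6.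

The energies need a convention: the level is B3LYP-D3/TZVP in the gas phase and the energies are given in electronic energy, unless something else is named; a barrier is counted from the reactant as the data set optimised it on its own. The energies are the RGD1 data set's own, at B3LYP-D3/TZVP; the set assigned the saddle point to this reaction with a trained classifier and reports no path followed from it at a DFT level; bond orders and charges are ours, at B3LYP-D3(BJ)/def2-SVP on the data set's geometries. For the fragmentation the calculation gives a 96.2 kcal/mol barrier in electronic energy at B3LYP-D3/TZVP in the gas phase (above the reactant as the data set optimised it on its own). The balance of the two sides comes out as a reaction energy of 49.2 kcal/mol in electronic energy at B3LYP-D3/TZVP in the gas phase (between the molecules of the two sides, each as the data set optimised it on its own). For the back reaction, in which the two products combine, the calculation gives a reverse barrier of 47.0 kcal/mol in electronic energy at B3LYP-D3/TZVP in the gas phase (above the separate products, each as the data set optimised it on its own).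

The verdicts are taken item by item. On the barrier, the blind forecast of 72.0 kcal/mol for the barrier in electronic energy at B3LYP-D3/TZVP in the gas phase (above the reactant as the data set optimised it on its own) came out 24.2 kcal/mol too low. On the position of the saddle point, the blind forecast that the transition state would be late does not hold: the saddle point is central. On the forming bond, the blind forecast of 1.90 Å for C7-C6 at the transition state came out 0.06 Å too short, which counts as a hit. On the bond to the formyl carbon, the forecast of 2.15 Å for C5-C6 came out 0.61 Å too long.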